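`C[N+:1](C)([C@@H:4](c1ccccc1Cl)[CH:5]=[CH2:7])[O-:8]`

C7-O8 has to form and C4-N1 has to break in this reaction: `C[N+:1](C)([C@@H:4](c1ccccc1Cl)[CH:5]=[CH2:7])[O-:8]>>C[N:1](C)[O:8][CH2:7]/[CH:5]=[CH:4]/c1ccccc1Cl`. As drawn, from left to right, this step is a [2,3]-Meisenheimer rearrangement of an allylic amine oxide. On the left sits an amine oxide. N1 carries two methyl groups, the oxygen O8 and the carbon C4, with a formal plus charge on N1 and a formal minus charge on O8. C4 is a stereocentre: it bears one hydrogen, a phenyl ring with a chlorine on the ring carbon next to the point of attachment, and a vinyl group made up of C5 and C7, with C7 as the methylene end. On the right sits a neutral hydroxylamine, with the two methyl groups on N1 and a chain of three carbons on O8. C7-O8 is the new bond, tying the oxygen to that methylene end, and C4-N1 breaks, which takes the nitrogen off the ring-bearing carbon. C5-C4 rises to a double bond and C7-C5 drops to a single bond. The new alkene is drawn trans, with the chlorophenyl ring on C4 and the methylene carbon C7 on C5 across it. By reaction energy is meant the difference between the reactant and the product, each at its lowest located minimum; electronic energies in the gas phase are used throughout; one set of geometries, optimised at B3LYP-D3(BJ)/def2-SVP, serves both levels. At B3LYP-D3(BJ)/def2-SVP this step's reaction energy is -16.7 kcal/mol; at B3LYP-D3(BJ)/def2-TZVP it is -14.5 kcal/mol, a shift of +2.2 kcal/mol. Among the 33 steps counted for this class, the median shift is +3.7 kcal/mol, with eight of ten between +2.6 kcal/mol and +4.3 kcal/mol; this step is among those counted and lies under that span. With a further step of this class in hand, the class's rule gives its reaction energy at B3LYP-D3(BJ)/def2-TZVP as the one at B3LYP-D3(BJ)/def2-SVP plus 3.7 kcal/mol, allowing 1.1 kcal/mol, as far as that span reaches from the median; that margin is on the change of level alone. Applied to this step, the rule turns -16.7 kcal/mol into -13.0 kcal/mol (plus 3.7 kcal/mol), where B3LYP-D3(BJ)/def2-TZVP gives -14.5 kcal/mol, a gap of 1.5 kcal/mol, outside the margin.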